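In `[CH:4]#[N+:1][NH-:6]` three atoms stand in a row: C4 carries one hydrogen, N1 carries no hydrogen and a formal positive charge, and N6 carries one hydrogen and a formal negative charge. In `CC(=O)N(C)C[C:5]#[CH:2]` the triple bond joins C2 and C5. C2 carries one hydrogen, and C5 carries a methylene group. The methylene group leads to an amide nitrogen that bears a methyl group and an acetyl group. The amide therefore stands one carbon away from the reacting carbon C5, and the two ends of the triple bond are distinct.

Two ends meet two ends, and two pairings exist. The substituted carbon at nitrogen path is `[CH:4]#[N+:1][NH-:6].CC(=O)N(C)C[C:5]#[CH:2]>>CC(=O)N(C)C[c:5]1[nH:6][n:1][cH:4][cH:2]1`. Here C4-C2 and N6-C5 form, and the product is `CC(=O)N(C)C[c:5]1[cH:2][cH:4][n:1][nH:6]1`, with C5 next to N6, which keeps its hydrogen. The substituted carbon at carbon path is `[CH:4]#[N+:1][NH-:6].CC(=O)N(C)C[C:5]#[CH:2]>>CC(=O)N(C)C[c:5]1[cH:4][n:1][nH:6][cH:2]1`. Here C4-C5 and N6-C2 form, and the product is `CC(=O)N(C)C[c:5]1[cH:4][n:1][nH:6][cH:2]1`, with C5 between C4 and C2. At the transition state of each path the reacting atoms form a ring of five atoms.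

From the structures one would expect the choice to turn on how the ends pair up. The forecaster reasoned that the highest occupied orbital of the dipole would be concentrated on its carbon end and that the alkyne would have its largest unoccupied-orbital coefficient on the unsubstituted carbon. It reasoned that the bond between these two carbons would be the more advanced one and that the substituted carbon would do better at the nitrogen end, where the bond would be less developed. The forecaster expected that the substituted carbon at nitrogen path would have the lower barrier.

The level is ωB97M-V/def2-TZVP//B3LYP-D3(BJ)/def2-SVP in the gas phase, the energies are given in electronic energy and a barrier is counted from the separated molecules, unless something else is named. The blind forecast that the substituted carbon at nitrogen path would have the lower barrier does not hold: the barrier in electronic energy above the separated molecules at ωB97M-V/def2-TZVP//B3LYP-D3(BJ)/def2-SVP in the gas phase on the substituted carbon at carbon path, 8.1 kcal/mol, and that on the substituted carbon at nitrogen path, 7.6 kcal/mol, are about the same. In the calculation, the barrier in electronic energy above the separated molecules at ωB97M-V/def2-TZVP//B3LYP-D3(BJ)/def2-SVP in the gas phase of the substituted carbon at nitrogen path and that of the substituted carbon at carbon path lie 0.5 kcal/mol apart, which counts as about the same. The substituted carbon at nitrogen path and the substituted carbon at carbon path lie too close to name a winner.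

The next question concerns the two new bonds at each saddle point. The bond orders are of Wiberg's kind, in the IAO basis, at B3LYP-D3(BJ)/def2-SVP. Take the substituted carbon at nitrogen path, where C4-C2 and N6-C5 are the new bonds. C4-C2 has covered 18% of the way to its product bond order at the transition state of the substituted carbon at nitrogen path, and N6-C5 has covered 14% of the way to its product bond order. Put as a plain statement on the pair, at the transition state of the substituted carbon at nitrogen path, C4-C2 and N6-C5 are about equally far along.

The same question goes to the substituted carbon at carbon path, with C4-C5 and N6-C2 as the new bonds. C4-C5 has covered 17% of the way to its product bond order at the transition state of the substituted carbon at carbon path, and N6-C2 has covered 16% of the way to its product bond order. For this pair, at the transition state of the substituted carbon at carbon path, C4-C5 and N6-C2 are about equally far along.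

Set side by side, the mean share of their change in bond order that the two forming bonds have made at the transition state of the substituted carbon at carbon path, 17%, and that at the transition state of the substituted carbon at nitrogen path, 16%, are about the same. Along the reaction coordinate, the transition state is early in both paths. As for the balance between the two forming bonds, the synchronicity at the transition state of the substituted carbon at nitrogen path, 0.89, is smaller than that at the transition state of the substituted carbon at carbon path, 0.98.

Beyond the saddle points lie the two ring products. Here the reaction energy in electronic energy between the separate, relaxed molecules of the two sides at ωB97M-V/def2-TZVP//B3LYP-D3(BJ)/def2-SVP in the gas phase on the substituted carbon at nitrogen path, -116.6 kcal/mol, is lower than that on the substituted carbon at carbon path, -113.2 kcal/mol.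

The method that supplied the geometries offers a second pair of barriers: the barrier in electronic energy above the separated molecules at B3LYP-D3(BJ)/def2-SVP in the gas phase on the substituted carbon at carbon path, 5.3 kcal/mol, and that on the substituted carbon at nitrogen path, 4.7 kcal/mol, are about the same.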